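The bonds to be made and broken take their names from the carbon labels in `C[C:5]1=[CH:9][CH2:4][CH:3]=[C:6](C(F)F)[CH2:7]1>>C[c:5]1[cH:9][cH:4][cH:3][c:6](C(F)F)[cH:7]1.[H][H]`: H4-H7 forms, while H4-C4 and C7-H7 break. The step drawn here, read from left to right, is a loss of dihydrogen from a cyclohexa-1,4-diene to an arene. The reactant is a six-membered carbon ring with double bonds drawn at C9-C5 and C6-C3. C4 and C7 are its two methylene carbons, opposite each other in the ring as drawn; H4 is one of the two hydrogens on C4, and H7 is one of the two on C7. C4 is bonded to C9 and C3, each of which carries one hydrogen. C7 is bonded to C5, which bears the methyl group, and to C6, which bears the difluoromethyl group. H4 and H7 make up the dihydrogen molecule. The other product is a benzene ring with one hydrogen on each of C4 and C7, and with its two substituents meta to each other across C7. C4-C9, C4-C3, C5-C7 and C7-C6, drawn single in the diene, gain double-bond character in that ring, and C9-C5 and C6-C3, drawn double in the diene, become ring bonds of the arene. The structures are the gas-phase ones throughout, and a solvent model is laid on them in single-point calculations; as its zero a barrier has the reactant at its lowest located minimum; one level serves throughout, B3LYP-D3(BJ)/def2-SVP, and the energies are electronic. In a conductor-like polarizable continuum model of acetonitrile this step's barrier is 47.8 kcal/mol; in the SMD (solvation model based on density) continuum model of acetonitrile it is 48.0 kcal/mol, a shift of +0.2 kcal/mol with the change of model. Taking the 117 counted steps of the class together, the median shift of the barrier is +0.3 kcal/mol; eight of ten lie between +0.2 kcal/mol and +0.3 kcal/mol; this step belongs to those counted and lies at the lower edge of that span. Turning to a further step of this class, add 0.3 kcal/mol to the value in the conductor-like model of acetonitrile, and the result estimates that step's barrier in the SMD model of acetonitrile, in most cases within 0.1 kcal/mol (so far does the span reach from its median); such a margin leaves each model's own error aside. With this step's own numbers the rule reads 47.8 kcal/mol plus 0.3 kcal/mol, or 48.1 kcal/mol; computed in the SMD model of acetonitrile, the barrier is 48.0 kcal/mol, a distance of 0.1 kcal/mol, inside the margin; the barrier in the conductor-like model of acetonitrile, left as it is, lies 0.2 kcal/mol from the value computed in the SMD model of acetonitrile.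

How often such an estimate holds was counted on some computed cases of the class; for further cases it may hold less often.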